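`C=C[C:8]#[N+:9][O-:7].COC(=O)[C:3]1=[CH:6]CCC1=O>>C=C[C:8]1=[N:9][O:7][C@@H:6]2CCC(=O)[C@:3]12C(=O)OC`

`C=C[C:8]#[N+:9][O-:7].C[C:3]1=[CH:6]CCC1=O>>C=C[C:8]1=[N:9][O:7][C@H:6]2CCC(=O)[C@@:3]12C`

One class holds both reactions shown: taken from left to right as drawn, either one is a 1,3-dipolar cycloaddition of a nitrile oxide to an alkene.

Same in both the methoxycarbonyl member and the methyl member: the left-hand side has the same nitrile oxide, with a vinyl group on C8, C8 triple-bonded to N9, and N9 bonded to O7. The formal plus charge is on N9, the formal minus on O7. Its partner in each member is a five-membered carbocycle with one ring ketone and one ring double bond, C3-C6. C3 is the alkene carbon bonded directly to the ketone carbon; C6 carries a hydrogen.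

The right-hand side is one molecule each time: two five-membered rings sharing the C3-C6 edge. Two bonds form, C8-C3 and O7-C6, and they close the new ring of C3, C8, N9, O7 and C6. C3-C6 drops to a single bond. C8-N9 is triple on the left and double on the right. The formal charges on N9 and O7 are gone. No pair of bonded atoms comes apart.

The changed group: the methoxycarbonyl member has a methoxycarbonyl group on C3, the methyl member a methyl group there. So on both sides it stands directly on an atom whose bonds change: on the left on the alkene carbon C3, on the right on the ring-fusion carbon C3, which is bonded to C8, C6, the ketone carbon and that group.

The structures of reactants and products were optimised once, at B3LYP-D3(BJ)/def2-SVP, and both levels use them; the four reaction energies are electronic energies, computed for the gas phase; two reaction energies within 1.0 kcal/mol of each other are too close to call; otherwise the more negative one is named as the lower; right-hand side less left-hand side, taken between the separate, relaxed molecules of the two sides: that is either member's reaction energy. The methoxycarbonyl member's reaction energy at B3LYP/def2-SVP amounts to -30.2 kcal/mol, the methyl member's to -29.4 kcal/mol: too close to call, the difference being 0.8 kcal/mol. At B3LYP-D3(BJ)/def2-SVP the reaction energy of the methoxycarbonyl member is -40.3 kcal/mol and that of the methyl member -38.7 kcal/mol; the two differ by 1.6 kcal/mol, with the methoxycarbonyl member the lower. On paper, the methyl member's reaction forwards and the methoxycarbonyl member's backwards add up to an exchange, whose energy is the methyl member's reaction energy less the methoxycarbonyl member's. The step from B3LYP/def2-SVP to B3LYP-D3(BJ)/def2-SVP changes the reaction energy of the methoxycarbonyl member by -10.1 kcal/mol and that of the methyl member by -9.3 kcal/mol; the difference between the two changes by 0.8 kcal/mol, from +0.8 kcal/mol to +1.6 kcal/mol. From 961 reactions of this class 865 pairs were formed and counted: signs aside, the median is 7.4 kcal/mol for a reaction energy's shift and 0.6 kcal/mol for a difference's change, and 1.3 kcal/mol bounds the change in eight pairs out of ten; a lower member is named at B3LYP/def2-SVP in 597 pairs; at B3LYP-D3(BJ)/def2-SVP that member stays lower in 528, gives way in 8, and the call is too close in 61; this pair is one of the pairs counted for the class. In the case of one more pair from this class, take the difference at B3LYP-D3(BJ)/def2-SVP to be its value at B3LYP/def2-SVP: within 1.3 kcal/mol of that value eight times out of ten; of the 597 ranked pairs the ranking survives in 528; one reaction energy alone shifts by 7.4 kcal/mol in the median, at least double the 0.6 kcal/mol of a difference; what is measured is the change of level, not the error of either level. For this pair the rule is off by 0.8 kcal/mol, a miss within the 1.3 kcal/mol that covers eight pairs in ten; no ranking can be given at B3LYP/def2-SVP; at B3LYP-D3(BJ)/def2-SVP the methoxycarbonyl member is the lower.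

How often such an estimate holds was counted on some computed cases of the class; for further cases it may hold less often.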